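Drawn as `[H]/[N:3]=[CH:7]/[CH:6](C)[C:2]#N.[OH2:12]>>C[CH:6]([OH:12])[CH:7]([C:2]#N)[NH2:3]`, the first reaction forms three bonds and breaks two. C7-C2, C6-O12 and N3-H12 form. C6-C2 and O12-H12 break. Drawn as `C[N:11]=[C:5]=O.[H]/N=[CH:13]\[CH:1]=N/[H]>>[H]/N=[CH:13]\[N:11](C)[C:5](=O)/[CH:1]=N\[H]`, the second reaction forms two bonds and breaks one. C5-C1 and N11-C13 form. C1-C13 breaks.

The imine of the first reaction, `[H]/[N:3]=[CH:7]/[CH:6](C)[C:2]#N`, is a short branched chain. Its imine carbon C7 is double-bonded to N3, and N3 carries one hydrogen. C7 is joined to C6, and C6 carries a methyl group, a hydrogen and the cyano group, whose carbon is C2. Water enters as `[OH2:12]`, with O12 and H12 as its named atoms. The product is `C[CH:6]([OH:12])[CH:7]([C:2]#N)[NH2:3]`, an open chain that runs from the methyl group through C6 and C7 to the cyano group. C6 now carries the methyl group, a hydrogen and a hydroxyl group. The oxygen of that hydroxyl group is O12, which keeps its other hydrogen. C7 carries a hydrogen, the cyano group and an amino group. The nitrogen of the amino group is N3, which now holds the former H12 and the hydrogen it started with. C7-N3 drops to a single bond. The cyano group itself stays intact, its carbon-nitrogen triple bond drawn the same on both sides, and the methyl group stays where it was. Read across the arrow, the cyano group has moved from C6 to C7, the oxygen of the water molecule has arrived on C6, and H12 has moved from O12 to N3. What is new at the end is a hydroxyl group and an amino group on adjacent carbons, with the cyano group now on the carbon that bears nitrogen.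

The second reaction starts from methyl isocyanate, `C[N:11]=[C:5]=O`, and from a diimine, `[H]/N=[CH:13]\[CH:1]=N/[H]`. In the isocyanate, N11 carries the methyl group and is double-bonded to C5, and C5 is double-bonded to an oxygen. In the diimine, C1 and C13 are bonded to each other, each carries a hydrogen, and each is double-bonded to a nitrogen that bears one hydrogen. The product is `[H]/N=[CH:13]\[N:11](C)[C:5](=O)/[CH:1]=N\[H]`. C1 and C13 no longer share a bond, and C5 and N11 now stand between them. N11 carries the methyl group, C5 and C13, and C5 carries its oxygen, N11 and C1. N11-C5 drops to a single bond. Both imine groups of the diimine stand unchanged in the product, one on C1 and one on C13. What is new at the end is an amide group, with C5 as its carbonyl carbon and N11 as its nitrogen. Every hydrogen of the second reaction stays on the atom that holds it at the start.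

The two drawings share several features. In each, every atom on the left of the arrow stands on the right. In each, one carbon-carbon bond breaks and a new carbon-carbon bond forms, and a carbon-nitrogen double bond drops to a single bond. In each, a carbon also gains a new bond to an atom other than carbon: oxygen in the first reaction, nitrogen in the second. They part in much else. The first reaction uses up its imine and builds a hydroxyl group and an amino group, whereas the second keeps both of its imine groups and builds an amide. The first reaction moves a hydrogen from oxygen to nitrogen; in the second reaction no hydrogen moves. The reacting atoms form a ring of six atoms at the transition state of the first reaction and a ring of four atoms at the transition state of the second reaction.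

Side by side, one or more of the bonds that form or break in the first reaction end at a hydrogen atom, in the second reaction none does; both start from two molecules and end as one; the two are paired because their electronic barriers lie within 5.0 kcal/mol, their heavy atoms within three, they share no molecule and are not of one class.

All barriers here stand at ωB97M-V/def2-TZVP on geometries from B3LYP-D3(BJ)/def2-SVP in the gas phase; each barrier is counted from the separated molecules. A frequency calculation at B3LYP-D3(BJ)/def2-SVP gives the zero-point and thermal terms; the temperature is 298.15 K.

For the first reaction, in kcal/mol: 73.8 in electronic energy, 74.4 with zero-point energy, 73.3 as an enthalpy, 83.7 as a free energy (harmonic, 1 atm), 82.0 as a free energy (low modes after Grimme, 1 M). The second reaction's barrier in kcal/mol: electronic energy 72.0; with zero-point energy 71.2; enthalpy 70.5; free energy (harmonic, 1 atm) 83.5; free energy (low modes after Grimme, 1 M) 81.4.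

Moving the standard state from 1 atm to 1 M lowers both free-energy barriers by 1.9 kcal/mol at 298.15 K (RT ln 24.46): in each reaction two molecules become one saddle point. The low modes' treatment after Grimme moves the first reaction's barrier by +0.2 and the second's by -0.2 kcal/mol in the last step, apart from the standard state.

In electronic energy the first reaction's barrier is the higher by 1.8 kcal/mol; in free energy (low modes after Grimme, 1 M) the two lie within 1.0 kcal/mol of each other: the gap has closed to within that mark. Step by step, the first reaction's barrier less the second's changes by +1.4 with zero-point energy, by -0.4 on the way to enthalpy, by -2.6 on the way to free energy and by +0.4 kcal/mol in the last step: together -1.2 kcal/mol, from +1.8 kcal/mol in electronic energy to +0.6 kcal/mol in free energy (low modes after Grimme, 1 M); a plus raises the first reaction's barrier against the second's. No other step moves the gap as far as the step to free energy does; in 42 of every 100 pairs of this kind (a hydrogen at the changing bonds in one reaction alone; both from two molecules to one) chosen as this one is, computed alike, in which one step leads at all, the same step leads; the parts of the step to free energy and of zero-point energy have opposite signs. Going from enthalpy to free energy (harmonic, 1 atm) moves the second reaction's barrier by +13.0 and the first reaction's by +10.4 kcal/mol: the second reaction's step is the higher by 2.6 kcal/mol. The first reaction: translation +10.2, rotation +2.8, vibrations -2.6 kcal/mol: together the step of +10.4 kcal/mol from enthalpy to free energy (harmonic, 1 atm). The second reaction: translation +10.7, rotation +5.0, vibrations -2.7 kcal/mol: together the step of +13.0 kcal/mol from enthalpy to free energy (harmonic, 1 atm). The gap between the two steps comes from the motion of whole molecules (translation and rotation), 2.7 kcal/mol; 0.1 kcal/mol of it is taken back by the vibrations; the larger of the two differences comes from the motion of whole molecules in 82 of 100 pairs of this kind in which this step leads. In this pair the two zero-point steps stand the other way round; in 67 of 100 pairs of this kind the zero-point step is the lower where a hydrogen is among the atoms whose bonds form or break; this share is counted over all pairs of the kind, and asks only which zero-point step is the lower.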